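`CO[C@@H]1[C@@H]([N+](=O)[O-])[C@H:3]2[CH:8]=[N:1][C@:9]1(C)[N:7]=[N:2]2>>CO[C@@H]1[C@@H]([N+](=O)[O-])[CH:3]=[CH:8][N:1]=[C:9]1C.[N:2]#[N:7]`

`CC[C@@H]1[C@@H]([N+](=O)[O-])[C@H:3]2[CH:8]=[N:1][C@:9]1(C)[N:7]=[N:2]2>>CC[C@@H]1[C@@H]([N+](=O)[O-])[CH:3]=[CH:8][N:1]=[C:9]1C.[N:2]#[N:7]`

The two reactions shown share their class: either one, taken from left to right as drawn, is a retro-Diels-Alder loss of dinitrogen from the bridged adduct of an azine and an alkene or allene.

Common to both reactions is the kind of molecule on the left-hand side: a bridged bicycle with bridgeheads C3 and C9, linked by three two-atom bridges, namely C8 and N1, N7 and N2, and two unlabelled ring carbons. C9 carries a methyl group. The right-hand side of each reaction holds two molecules: a six-membered ring containing N1, and dinitrogen, made of N2 and N7. In both reactions the bonds C9-N7 and N2-C3 are gone on the right-hand side, and no pair of atoms unbonded on the left-hand side is bonded there. Among the atoms that stay bonded, C9-N1 rises to a double bond, C3-C8 rises to a double bond, C8-N1 drops to a single bond, and N7-N2 rises to a triple bond. The one group that is changed stands on the unlabelled ring carbon bonded to C9: a methoxy group, joined through oxygen, in the methoxy member, and an ethyl group, joined through carbon, in the ethyl member. On each side of either reaction, this ring carbon is next to C9 and lies two bonds from C3, and its own bonds stay as drawn.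

One definition serves both members: right-hand side less left-hand side, taken between the separate, relaxed molecules of the two sides; the four reaction energies are computed at B3LYP-D3(BJ)/def2-SVP for the gas phase; structures are not part of the comparison: reactants and products are those of B3LYP-D3(BJ)/def2-SVP, and so are the harmonic frequencies; reaction energies are ranked with their signs, the more negative being the lower, and not ranked at 1.0 kcal/mol or less apart; in the zero-point-corrected energy each molecule's electronic energy is raised by the zero-point energy of its harmonic vibrations.

The methoxy member's reaction energy in electronic energy amounts to -32.0 kcal/mol, the ethyl member's to -33.4 kcal/mol: a difference of 1.4 kcal/mol, and the ethyl member lies lower.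

In the zero-point-corrected energy the methoxy member shows a reaction energy of -35.9 kcal/mol, the ethyl member one of -37.5 kcal/mol; the difference comes to 1.6 kcal/mol, and the lower value belongs to the ethyl member.

The difference, the ethyl member's reaction energy less the methoxy member's, is what a formal exchange would cost or give: the ethyl member's reaction forwards together with the methoxy member's backwards.

The methoxy member's reaction energy shifts by -3.9 kcal/mol between electronic energy and the zero-point-corrected energy; the ethyl member's shifts by -4.1 kcal/mol; with its sign, the difference is -1.4 kcal/mol before and -1.6 kcal/mol after the change, 0.2 kcal/mol apart.

For 416 counted pairs from 385 reactions of the class, signs aside, the median is 4.1 kcal/mol for a reaction energy's shift and 0.1 kcal/mol for a difference's change, and 0.2 kcal/mol bounds the change in eight pairs out of ten; ranking is possible in electronic energy for 191 pairs: in the zero-point-corrected energy the ranking comes out the same in 183, opposite in none, too close to call in 8; this pair was itself counted for the class.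

If a further pair from the class is to be judged, the difference in electronic energy is kept as the estimate in the zero-point-corrected energy, with 0.2 kcal/mol either way covering eight cases out of ten; in 183 of the 191 ranked pairs the lower member stays the same; single reaction energies are shifted at least twice as much, 4.1 kcal/mol against 0.1 kcal/mol in the median; whether the harmonic treatment is right in itself, these counts do not say.

This pair's own difference changes by 0.2 kcal/mol between the two settings, within the rule's 0.2 kcal/mol; the ethyl member stays the lower member, in electronic energy and in the zero-point-corrected energy.

How often such an estimate holds was counted on some computed cases of the class; for further cases it may hold less often.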